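`CC(C)(C)O[C:8](/[CH:1]=[CH:7]\[CH:2]=[CH2:4])=[CH2:3]>>CC(C)(C)O[C:8]1=[CH:1][CH:7]=[CH:2][CH2:4][CH2:3]1`

`OC[C:8](/[CH:1]=[CH:7]\[CH:2]=[CH2:4])=[CH2:3]>>OC[C:8]1=[CH:1][CH:7]=[CH:2][CH2:4][CH2:3]1`

Each of the two reactions drawn here, read from left to right, is a 6 pi electrocyclic ring closure.

The single change between the two structures is the group on C8: the tert-butoxy member carries a tert-butoxy group, bound to C8 through its oxygen, and the hydroxymethyl member carries a hydroxymethyl group, bound to C8 through its carbon. Each reactant is an open-chain conjugated triene, its six chain carbons running C3, C8, C1, C7, C2, C4, with double bonds at C8-C3, C7-C1 and C4-C2. The bond changes are the same in both reactions. The two chain ends join as C4-C3 forms, and no sigma bond breaks. C8-C3 drops to a single bond, C7-C1 drops to a single bond and C4-C2 drops to a single bond, while C1-C8 rises to a double bond and C2-C7 rises to a double bond. The varied group stands on neither end of the new bond: C8 is bonded directly to C3, so the group sits next to an atom that gains a bond. The oxygen and the other atoms of the varied group keep all their bonds as drawn. Each product is a six-membered carbon ring with two conjugated double bonds and two adjacent methylene groups, and the varied group remains on a doubly bonded ring carbon.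

At 1.0 kcal/mol or less a gap counts as too close to call; both levels use one set of geometries, optimised at B3LYP-D3(BJ)/def2-SVP; all barriers here are electronic energies in the gas phase; the two barriers have the same kind of zero: the reactant at its lowest located minimum.

For the tert-butoxy member the barrier at B3LYP-D3(BJ)/def2-SVP is 27.3 kcal/mol, for the hydroxymethyl member it is 26.0 kcal/mol: the two lie 1.3 kcal/mol apart, and the hydroxymethyl member has the lower barrier.

At ωB97M-V/def2-TZVP the barrier is 29.0 kcal/mol for the tert-butoxy member and 27.8 kcal/mol for the hydroxymethyl member; the gap is 1.2 kcal/mol, and the lower barrier is the hydroxymethyl member's.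

Between B3LYP-D3(BJ)/def2-SVP and ωB97M-V/def2-TZVP the two barriers move by +1.7 kcal/mol (the tert-butoxy member) and +1.8 kcal/mol (the hydroxymethyl member); the hydroxymethyl member's barrier less the tert-butoxy member's makes a gap of -1.3 kcal/mol before the change and of -1.2 kcal/mol after, a move of 0.1 kcal/mol.

Over 108 counted pairs, made of 88 reactions of this class, a barrier's move has a median size of 2.4 kcal/mol, a gap's move one of 0.7 kcal/mol, and eight of ten gaps move by no more than 1.4 kcal/mol; among the 74 pairs with a called gap at B3LYP-D3(BJ)/def2-SVP the order is the same at ωB97M-V/def2-TZVP for 47, the other way round for none and too close to call for 27; this pair is one of those counted.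

Turning to a further pair of the class, the gap at B3LYP-D3(BJ)/def2-SVP stands for the gap at ωB97M-V/def2-TZVP, give or take 1.4 kcal/mol in eight cases of ten; a single barrier is another matter: its median move, 2.4 kcal/mol, is at least twice the gap's, 0.7 kcal/mol; how true either level is lies outside these numbers.

The gap of this pair moves by 0.1 kcal/mol, which lies within the 1.4 kcal/mol that covers eight cases of ten; and the order stands: the lower barrier is the hydroxymethyl member's at B3LYP-D3(BJ)/def2-SVP and at ωB97M-V/def2-TZVP.

How often such an estimate holds was counted on some computed cases of the class; for further cases it may hold less often.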